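Student: When somebody quotes a barrier for this cycloaddition, how do I know which number I am being given?

Tutor: Let us start with what the two molecules carry, and come to the numbers afterwards. The diene is `CO[C:9]1=[CH:4]C[CH:1]=[CH:7]1`, a ring of five carbon atoms. Its methoxy group stands on C9, and C9 is joined to C4 and to C7; C1 is the other end of the diene, and a methylene group links C1 and C4. The alkene partner is `O=C[C:6](F)=[CH2:3]`. Here C6 bears both the fluorine atom and the aldehyde group, while C3 is a plain methylene end.

Now read the change off the drawing: `CO[C:9]1=[CH:4]C[CH:1]=[CH:7]1.O=C[C:6](F)=[CH2:3]>>CO[C:9]1=[CH:7][C@@H:1]2C[C@H:4]1[C@@:6](F)(C=O)[CH2:3]2`. Two bonds form, C4-C6 and C1-C3. C9-C7 rises to a double bond. C4-C9 drops to a single bond, and the same holds for C7-C1 and for C6-C3. At the saddle point the reacting atoms form a ring of six atoms, the approach is exo, and the aldehyde partner is s-cis. The product is `CO[C:9]1=[CH:7][C@@H:1]2C[C@H:4]1[C@@:6](F)(C=O)[CH2:3]2`, in which C6 has become a stereocentre bearing fluorine and the aldehyde group.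

How high is the saddle point, and how does the answer depend on the level that is asked? A word on conventions before any number: energies are given in electronic energy at B3LYP-D3(BJ)/def2-SVP in the gas phase, unless something else is named, and a barrier is counted from the separated molecules. The saddle point and the minima on both sides were optimised there, and every other level is a single point on those structures.

For the geometry's own level the calculation finds a 4.8 kcal/mol barrier in electronic energy above the separated molecules at B3LYP-D3(BJ)/def2-SVP in the gas phase. The product side comes with a reaction energy of -30.6 kcal/mol in electronic energy between the separate, relaxed molecules of the two sides at B3LYP-D3(BJ)/def2-SVP in the gas phase.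

Next, one family with two basis sets. The first of them yields a 7.7 kcal/mol barrier in electronic energy above the separated molecules at M06-2X/6-31G(d)//B3LYP-D3(BJ)/def2-SVP in the gas phase. As for the shift, set against B3LYP-D3(BJ)/def2-SVP, M06-2X/6-31G(d)//B3LYP-D3(BJ)/def2-SVP raises the barrier, counted from the separated molecules, by 2.9 kcal/mol, both in electronic energy in the gas phase. With the second basis set the result is a 9.5 kcal/mol barrier in electronic energy above the separated molecules at M06-2X/6-311+G(d,p)//B3LYP-D3(BJ)/def2-SVP in the gas phase. Here, set against B3LYP-D3(BJ)/def2-SVP, M06-2X/6-311+G(d,p)//B3LYP-D3(BJ)/def2-SVP raises the barrier, counted from the separated molecules, by 4.8 kcal/mol, both in electronic energy in the gas phase.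

Then the two remaining levels, which share a basis set. One of them returns a 5.9 kcal/mol barrier in electronic energy above the separated molecules at PBE0-D3(BJ)/def2-TZVP//B3LYP-D3(BJ)/def2-SVP in the gas phase, and set against B3LYP-D3(BJ)/def2-SVP, PBE0-D3(BJ)/def2-TZVP//B3LYP-D3(BJ)/def2-SVP raises the barrier, counted from the separated molecules, by 1.1 kcal/mol, both in electronic energy in the gas phase. The other has a 13.7 kcal/mol barrier in electronic energy above the separated molecules at ωB97X-D/def2-TZVP//B3LYP-D3(BJ)/def2-SVP in the gas phase. For this level, set against B3LYP-D3(BJ)/def2-SVP, ωB97X-D/def2-TZVP//B3LYP-D3(BJ)/def2-SVP raises the barrier, counted from the separated molecules, by 8.9 kcal/mol, both in electronic energy in the gas phase.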